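The reactant end of the path holds two partners, each as drawn. The first, `[CH:7]#[N+:2][NH-:6]`, is a chain of three heavy atoms: C7 carries one hydrogen and is triply bonded to N2, which bears a formal positive charge, and N2 is joined to N6, which bears a formal negative charge and one hydrogen. The second, `COc1ccc(N(C)[C:3]#[N:8])cc1`, has a benzene ring with a methoxy group on one carbon. On the opposite ring carbon sits a nitrogen that carries a methyl group and the cyano group, in which C3 is triply bonded to N8.

The step as drawn is `[CH:7]#[N+:2][NH-:6].COc1ccc(N(C)[C:3]#[N:8])cc1>>COc1ccc(N(C)[c:3]2[nH:6][n:2][cH:7][n:8]2)cc1`. The step drawn here, read from left to right, is a 1,3-dipolar cycloaddition of a nitrile imine to a cyano group.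

The labels fix what has to happen. C7-N8 forms, and N6-C3 forms. C7 and N6 are the two ends of the chain, and C3 and N8 are the two atoms of the cyano group, so a ring closes through N2. The drawn product has a five-membered ring of two carbons and three nitrogens, running C3, N6, N2, C7, N8 around the ring. The nitrogen with the methyl group stays on C3, and hydrogens stand on N6 and C7. The drawing shows the connections at both ends of the path and leaves open what lies between them. The discussion that comes next is confined to one computed path and claims nothing beyond it.

For the path itself, here the level is B3LYP-D3(BJ)/def2-SVP in the gas phase, energies are told in electronic energy and a barrier is measured from the complex of the two partners, save where something else is named. By bond order is meant the Wiberg bond order in the IAO basis.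

Where does the transition state lie? The transition state is reached at 23% of the stretch of the path in which the bonds change. The atoms to watch are C7 and N8, and also N6 and C3. 23% of the way along the stretch of the path in which the bonds change, the electronic energy at B3LYP-D3(BJ)/def2-SVP in the gas phase lies 14.9 kcal/mol above the complex of the two partners; C7-N8 measures 2.01 Å (bond order 0.34), N6-C3 measures 2.50 Å (0.13). For the climb, the calculation finds a 14.9 kcal/mol barrier at B3LYP-D3(BJ)/def2-SVP in the gas phase, in electronic energy, above the complex of the two partners, and beside it stands a 16.0 kcal/mol barrier at ωB97M-V/def2-TZVP//B3LYP-D3(BJ)/def2-SVP in the gas phase, in electronic energy, above the complex of the two partners.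

How far have the two forming bonds come at the transition state, judged by bond order? The two forming bonds have made 18% of their change in bond order at the transition state, on average: by that measure (under 40% early, over 60% late) it is early; where it lies on the way, in per cent of the stretch, is another measure. The path has a single stage.

Do the two new bonds change together or one after the other? Along the path C7-N8 changes before N6-C3. C7-N8 reaches half of its change at 39% of the stretch of the path in which the bonds change, and N6-C3 reaches half of its change at 70% of that stretch.

The bonds to read once more are C7-N8 and N6-C3. 100% of the way along the stretch of the path in which the bonds change, the electronic energy at B3LYP-D3(BJ)/def2-SVP in the gas phase lies 63.5 kcal/mol below the complex of the two partners; C7-N8 measures 1.38 Å (bond order 1.28), N6-C3 measures 1.48 Å (1.13). At 100% of that stretch the path is not yet at its end: the energy there lies 13.7 kcal/mol above the minimum at the product end of the path. For the whole step, the calculation yields a reaction energy of -77.2 kcal/mol at B3LYP-D3(BJ)/def2-SVP in the gas phase, in electronic energy, between the minima at the two ends of the path.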